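`CO[c:9]1[cH:2][cH:3]oc(=O)[cH:6]1.CS[C:7]#[C:1]C`

What happens to the barrier and to the transition state when the group on C7 of the alkyne is methylthio in one reaction and trifluoromethyl in the other?

Both reactions start from the same six-membered ring, `CO[c:9]1[cH:2][cH:3]oc(=O)[cH:6]1`, with its methoxy group on C9, and in both the alkyne carries a methyl group on C1. The methylthio reaction as drawn is `CO[c:9]1[cH:2][cH:3]oc(=O)[cH:6]1.CS[C:7]#[C:1]C>>CO[C:9]1=[CH:2][C@H:3]2OC(=O)[C@@H:6]1[C:7](SC)=[C:1]2C`, and the trifluoromethyl reaction is `CO[c:9]1[cH:2][cH:3]oc(=O)[cH:6]1.C[C:1]#[C:7]C(F)(F)F>>CO[C:9]1=[CH:2][C@H:3]2OC(=O)[C@@H:6]1[C:7](C(F)(F)F)=[C:1]2C`. In both, C6 of the ring bonds to C7 of the alkyne and C3 bonds to C1: C6-C7 and C3-C1 are the two bonds that form.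

The one difference is the group on C7. That atom gains a bond, C6-C7, and the group stands directly on it. C1, its neighbour in the triple bond, is the atom next to the change, and it gains the other bond, C3-C1. How high is the barrier with each group? How far has the bond at C7 come in each transition state, and the bond at C1? Where does each reaction end?

The barrier comes first. Throughout, barriers are counted from the separated molecules; unless something else is named they are given in electronic energy, in the gas phase, at ωB97M-V/def2-TZVP//B3LYP-D3(BJ)/def2-SVP. Going from the trifluoromethyl member to the methylthio member raises the barrier in electronic energy above the separated molecules at ωB97M-V/def2-TZVP//B3LYP-D3(BJ)/def2-SVP in the gas phase by 2.5 kcal/mol, from 25.5 kcal/mol to 28.0 kcal/mol.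

For the transition states, by bond order is meant the Wiberg bond order in the IAO basis, at B3LYP-D3(BJ)/def2-SVP. The group sits on C7. The next bond to ask about is C6-C7. The share of its change in bond order that C6-C7 has made at the transition state of the methylthio member, 28%, is smaller than that at the transition state of the trifluoromethyl member, 35%. C1 is the other end of the triple bond, and C3-C1 is the remaining new bond to look at. The share of its change in bond order that C3-C1 has made at the transition state of the methylthio member, 42%, is larger than that at the transition state of the trifluoromethyl member, 32%. At the transition state of the trifluoromethyl member, C6-C7 and C3-C1 are about equally far along.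

And the two bonds as a pair? The mean share of their change in bond order that the two forming bonds have made at the transition state of the trifluoromethyl member, 34%, and that at the transition state of the methylthio member, 35%, are about the same, and the transition state is early in both members. How evenly do the two bonds change? The synchronicity at the transition state of the methylthio member, 0.80, is smaller than that at the transition state of the trifluoromethyl member, 0.96.

Now the end of the path. In both products C7-C1 drops from a triple to a double bond, C9-C2 rises to a double bond, and C2-C3 and C6-C9 drop to single bonds, with the group still on C7. The reaction energy in electronic energy between the separate, relaxed molecules of the two sides at ωB97M-V/def2-TZVP//B3LYP-D3(BJ)/def2-SVP in the gas phase for the trifluoromethyl member, -39.1 kcal/mol, is lower than that for the methylthio member, -36.5 kcal/mol.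

Back at the barrier, the barrier in electronic energy above the separated molecules at B3LYP-D3(BJ)/def2-SVP in the gas phase for the methylthio member, 22.1 kcal/mol, is higher than that for the trifluoromethyl member, 19.7 kcal/mol.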